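`FC(F)[C:3]#[N+:8][S-:4].CC(C)(C)[C:2]#[CH:5]`

A difluoromethyl group sits on C3 and a tert-butyl group on C2 in the reaction `FC(F)[C:3]#[N+:8][S-:4].CC(C)(C)[C:2]#[CH:5]>>CC(C)(C)[c:2]1[s:4][n:8][c:3](C(F)F)[cH:5]1`. In the partner `FC(F)[C:3]#[N+:8][S-:4]`, C3 is triple-bonded to N8, which carries a formal positive charge, and N8 is bonded to S4, which carries a formal negative charge, so this partner is a nitrile sulfide. The carbon of the difluoromethyl group bears two fluorines and one hydrogen and stands next to C3. In the partner `[CH:5]#[C:2]C(C)(C)C`, C2 and C5 are the two carbons of a terminal alkyne. C5 carries a hydrogen, whereas C2 carries the quaternary carbon of the tert-butyl group. The chain C3, N8, S4 has two ends, C3 and S4, and the alkyne offers two ends, C5 and C2. The product as drawn shows how they pair: C3 is joined to C5, and S4 is joined to C2. Two bonds form, C3-C5 and S4-C2. The bond from nitrogen to sulfur stays in place. The product `CC(C)(C)[c:2]1[cH:5][c:3](C(F)F)[n:8][s:4]1` is an isothiazole, a five-membered ring of one sulfur, one nitrogen and three carbons, and it bears no formal charge. Every atom of both partners is present in it. The tert-butyl group ends up on the ring carbon next to sulfur, and the difluoromethyl group on the ring carbon next to nitrogen, with the ring carbon that bears hydrogen standing between those two. In the ring, C2 has S4 and C5 as neighbours, and C3 has N8 and C5. How high does the saddle point of this step stand?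

No structure was relaxed in a solvent: each number there rests on single points at the gas-phase geometries and is set against the gas phase; energies are electronic, at B3LYP-D3(BJ)/def2-SVP, the barrier counted from the complex of the two partners; 0.5 kcal/mol or less counts as about the same. The calculation finds a barrier of 8.8 kcal/mol in the gas phase. For acetonitrile, the conductor-like model raises the barrier by 1.5 kcal/mol; SMD raises it by 2.1 kcal/mol. For toluene, the conductor-like model raises the barrier by 0.8 kcal/mol; SMD raises it by 1.2 kcal/mol. Of the two solvents in the conductor-like model, acetonitrile gives the higher barrier, by 0.7 kcal/mol. The charges are IAO charges. The labelled atoms are C2, C3 and C5, N8 and S4 as drawn: C3-C5 and S4-C2 form at them, while C3-N8 and C5-C2, triple bonds in the partners, become ring bonds of the product. Signs aside, the labelled atoms bear about as much charge at the transition state as at the reactant end of the path. Of every 100 steps computed alike whose labelled atoms bear about as much charge, signs aside, at the transition state, acetonitrile in the conductor-like model lowers the barrier in 51, leaves it about the same in 33 and raises it in 16: this step is one of the 16 with the higher barrier; in SMD acetonitrile raises this step's barrier.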